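`CC(=O)O[C:2]1=[CH:9][CH:7]=[CH:8][S:6][C:5]1(C)C`

Notes on this one, reading the drawing first. C5 carries two methyl groups and is bonded to S6 and to C2. C2 carries the acetoxy group through its ester oxygen. The ring has six atoms, sulfur among them, and its two double bonds are C2-C9 and C7-C8. The step as drawn is `CC(=O)O[C:2]1=[CH:9][CH:7]=[CH:8][S:6][C:5]1(C)C>>CC(=O)O[C:2](/[CH:9]=[CH:7]\[CH:8]=[S:6])=[C:5](C)C`.

As drawn, from left to right, this step is a six-electron ring opening of a 2H-thiopyran, in which the bond from sulfur to the saturated ring carbon breaks, to an open-chain thiocarbonyl compound with a cis middle double bond.

Reading the bonds off the two sides: S6-C5 breaks, C5-C2 rises to a double bond, C2-C9 drops to a single bond, C9-C7 rises to a double bond, C7-C8 drops to a single bond and S6-C8 rises to a double bond.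

How high should this go? One would expect the two methyl groups on C5 to push the ring toward opening. The forecaster reasoned, mistakenly, that the ester oxygen on C2 should stabilize positive character developing there during loosening of the carbon-sulfur bond; any such charge would fall on C5, C9 and C8, not on C2. The forecaster argued that the weakness of that single bond would ease the climb. The forecaster judged the thioaldehyde double bond of the product weak and poorly stabilized. The acetoxy group would also press against the two methyls across the new alkene. Those costs should outweigh the gain of the conjugated open chain. The forecaster concluded that the step would be uphill and that the barrier would be thermally accessible.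

Now the energies. The setting, unless another is named: electronic energy, ωB97M-V/def2-TZVP//B3LYP-D3(BJ)/def2-SVP, the gas phase, with a barrier measured from the reactant at its lowest located minimum. The calculation gives a barrier that comes to 31.6 kcal/mol in electronic energy above the reactant at its lowest located minimum at ωB97M-V/def2-TZVP//B3LYP-D3(BJ)/def2-SVP in the gas phase. The blind forecast of 28.0 kcal/mol for the barrier in electronic energy above the reactant at its lowest located minimum at ωB97M-V/def2-TZVP//B3LYP-D3(BJ)/def2-SVP in the gas phase lies 3.6 kcal/mol under the calculated value.

Next, the kinds of energy for this same saddle point. First in line is a barrier that comes to 30.2 kcal/mol in electronic energy with zero-point energy above the reactant at its lowest located minimum at ωB97M-V/def2-TZVP//B3LYP-D3(BJ)/def2-SVP in the gas phase. After it stands a barrier that comes to 30.3 kcal/mol in enthalpy above the reactant at its lowest located minimum at ωB97M-V/def2-TZVP//B3LYP-D3(BJ)/def2-SVP in the gas phase. Free energy brings a barrier that comes to 30.0 kcal/mol in free energy (harmonic, 1 atm) above the reactant at its lowest located minimum at ωB97M-V/def2-TZVP//B3LYP-D3(BJ)/def2-SVP in the gas phase. The low-mode treatment gives a barrier that comes to 30.0 kcal/mol in free energy (low modes after Grimme, 1 atm) above the reactant at its lowest located minimum at ωB97M-V/def2-TZVP//B3LYP-D3(BJ)/def2-SVP in the gas phase. The standard state of a free energy names the reference that every species is counted against: for dissolved species a fixed concentration, for gases a fixed pressure. Switching to the molar state yields a barrier that comes to 30.0 kcal/mol in free energy (harmonic, 1 M) above the reactant at its lowest located minimum at ωB97M-V/def2-TZVP//B3LYP-D3(BJ)/def2-SVP in the gas phase. The low-mode treatment on that state gives a barrier that comes to 30.0 kcal/mol in free energy (low modes after Grimme, 1 M) above the reactant at its lowest located minimum at ωB97M-V/def2-TZVP//B3LYP-D3(BJ)/def2-SVP in the gas phase.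

Then the starting point of the count. From the path's own end the calculation has a barrier that comes to 31.6 kcal/mol in electronic energy above the minimum at the reactant end of the path at ωB97M-V/def2-TZVP//B3LYP-D3(BJ)/def2-SVP in the gas phase.

Last, where the step leads. The step carries a reaction energy of 19.5 kcal/mol in electronic energy between the reactant and the product, each at its lowest located minimum at ωB97M-V/def2-TZVP//B3LYP-D3(BJ)/def2-SVP in the gas phase. The blind forecast of 13.0 kcal/mol for the reaction energy in electronic energy between the reactant and the product, each at its lowest located minimum at ωB97M-V/def2-TZVP//B3LYP-D3(BJ)/def2-SVP in the gas phase lies 6.5 kcal/mol under the calculated value. The path has a reaction energy of 25.0 kcal/mol in electronic energy between the minima at the two ends of the path at ωB97M-V/def2-TZVP//B3LYP-D3(BJ)/def2-SVP in the gas phase. The path also has a reaction energy of 19.3 kcal/mol in electronic energy between the minima at the two ends of the path at B3LYP-D3(BJ)/def2-SVP in the gas phase.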